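`C[O:1][C:6]1(N)C[NH:5][CH2:7]1`

Read off the drawing: C6 carries a methoxy group through O1 and an amino group, in the step `C[O:1][C:6]1(N)C[NH:5][CH2:7]1>>C[O:1][CH2:7][C@:6]1(N)C[NH:5]1`. A class here gathers steps in which the same bonds change; in this step a carbon-nitrogen bond forms, a carbon-oxygen bond forms, a carbon-nitrogen bond breaks and a carbon-oxygen bond breaks; its fellow members are steps that start from one molecule, from two public data sets, recomputed here. The class takes in which changing bonds share an atom and leaves out all else in a structure; in size the members go up to 10 non-hydrogen atoms. The reactant is an azetidine, a saturated four-membered ring made of C6, an unlabelled methylene, N5 and C7. C6 has no hydrogen: its four neighbours are O1, the amino nitrogen, C7 and the unlabelled methylene. N5 is the ring nitrogen, with one hydrogen, and sits between C7 and that methylene. C7 is a ring methylene bonded to C6 and N5. O1 has the methyl group as its other neighbour. Neither structure has a formal charge. At C6, the bond C6-O1 breaks and C6-N5 forms; at C7, the bond C7-N5 breaks and C7-O1 forms. At the saddle point O1, C6, N5 and C7 form a ring of four atoms. New in the product is an aziridine, a three-membered ring of C6, N5 and the unlabelled methylene. C6 now bears the amino group and C7 as its substituents outside this ring, and C7 is a methylene bearing the methoxy oxygen O1. Electronic energies in the gas phase, barriers from the minimum at the reactant end of the path; both levels on geometries from B3LYP-D3(BJ)/def2-SVP. The barrier of this step: 81.1 kcal/mol at M06-2X/def2-TZVP; 79.2 kcal/mol at ωB97M-V/def2-TZVP; the move, -1.9 kcal/mol. Its class, 107 steps computed alike, has a median of -2.1 kcal/mol for that change, with eight of ten from -3.6 kcal/mol to -0.8 kcal/mol: this step lies inside that span. What carries over to a next step computed alike is the barrier at M06-2X/def2-TZVP plus the class's median, with an allowance of 1.5 kcal/mol, as an estimate of the barrier at ωB97M-V/def2-TZVP: eight of ten or more of the counted steps lay inside. This step's own barriers, 81.1 kcal/mol at M06-2X/def2-TZVP and 79.2 kcal/mol at ωB97M-V/def2-TZVP, differ by 1.9 kcal/mol; the class's median added gives a sum of 79.0 kcal/mol, 0.2 kcal/mol away: within the allowance. This step is itself among the 107 steps counted.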